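Notes for later me. The ring of atoms in which the bonds change is the thing to hold onto in this step: `Clc1ccccc1[N:5]=[N+:6]=[N-:3].C[C:1](C)=[CH2:4]>>C[C:1]1(C)[N:5](c2ccccc2Cl)[N:6]=[N:3][CH2:4]1`. At the saddle point the reacting atoms form a ring of five atoms: N5, N6 and N3 from the azide, C4 and C1 from the alkene.

As drawn, from left to right, this step is a 1,3-dipolar cycloaddition of an azide to an alkene.

Now the molecules, one at a time. The azide is `[N-:3]=[N+:6]=[N:5]c1ccccc1Cl`, a chain of three nitrogens fixed to a benzene ring through N5. N6 is the middle nitrogen and carries the formal plus charge as drawn; N3 is the free end of the chain and carries the formal minus charge. The benzene ring has a chlorine on the carbon next to the one that holds N5, so the chlorine sits ortho to the azide chain.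

The alkene is `[CH2:4]=[C:1](C)C`, four carbons in all. C1 carries two methyl groups and no hydrogen. C4 is a methylene end with its two hydrogens.

The product is `CC1(C)CN=NN1c1ccccc1Cl`. Its five-membered ring has three nitrogens in a row and two carbons, and neither formal charge remains in it.

What happens, bond by bond. N5-C1 forms, and N3-C4 forms: these are the two new bonds, and they close the ring. N5-N6 drops to a single bond. C1-C4 drops to a single bond. N3-N6 is drawn as a double bond on both sides of the arrow. Every atom of both molecules ends up in the product, and no hydrogen changes place.

Worth writing down what the pairing does to the groups. The nitrogen with the chlorophenyl ring binds the carbon with the two methyl groups, so N5 and C1, the two atoms that bear groups, end up as neighbours in the ring. C1 has four bonds to non-hydrogen atoms in the product: two methyl carbons, N5 and C4. The bare end of the azide, N3, binds the methylene end, C4, and these two stand side by side in the ring too. N6 carries no group in the azide or in the product.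

Energies are electronic, at B3LYP-D3(BJ)/def2-SVP in the gas phase, counted from the complex of the two partners; how far a bond has come means the share made of its change in Wiberg bond order between the path's two ends. The step has a barrier of 19.5 kcal/mol and a reaction energy of -17.9 kcal/mol. At the saddle point N5-C1 measures 2.23 Å (bond order 0.27) and N3-C4 measures 2.08 Å (bond order 0.40). On the mean the two forming bonds have come 35% of their way at the saddle point; the 434 steps of its class computed alike show a median of 35%, eight of ten between 26% and 39%: this step lies inside that span. These steps split at their median reaction energy, -21.0 kcal/mol: the more downhill half has its saddle points at a median of 34%, the other half at 37%: in this class the bonds have come less far at the saddle points of the more downhill steps; this step is of the less downhill half. From class to class: of the 87 classes computed alike, the third whose median reaction energies are the most downhill (-107.9 kcal/mol to -31.5 kcal/mol) has its classes' saddle points at a median of 27%, the middle third 39%, the third at the uphill end (-9.5 kcal/mol to +39.7 kcal/mol) 51%; this step's class, at -21.0 kcal/mol, is of the middle third; for related steps textbooks know this direction, the more downhill the earlier the saddle point, as the Hammond postulate. In this step's class the bonds have come within 9 points of the class's median in eight of ten or more of the steps: so much to allow for on a next step of the class; less far the more downhill that next step is.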